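`[H]/N=[C:6]([C:7](C)=N)\[C:4](N)=[N:1]\N`

Student: If only the group on N1 is swapped from amino to hydroxy, what does that do to the barrier of this shift?

Start with the structures as drawn. The amino member is `[H]/N=[C:6]([C:7](C)=N)\[C:4](N)=[N:1]\N` and the hydroxy member is `[H]/N=[C:6]([C:7](C)=N)\[C:4](N)=[N:1]\O`. In both, C7 carries a methyl group and an imino nitrogen and is bonded to C6. C6 bears its own imino nitrogen and is joined to C4, which holds an amino group and a double bond to N1. In the step the C7-N1 bond forms and the C6-C7 bond breaks. These four atoms make up the ring of four at the transition state. The group that varies sits directly on N1, an atom that receives a new bond. For the amino member the whole step reads `[H]/N=[C:6]([C:7](C)=N)\[C:4](N)=[N:1]\N>>[H]/N=[C:7](/C)[N:1](N)[C:4](N)=[C:6]=N`.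

What would one expect from the drawings alone? The forecaster reasoned that everything hangs on how willingly N1 attacks C7. It thought a nitrogen neighbour would leave the lone pair on N1 high in energy and nucleophilic. It reasoned that an oxygen neighbour would pull density away from N1, and that this would also disfavour the positive character developing there. The forecaster expected the amino member to have the lower barrier, by a moderate margin.

Before any energy, the convention: barriers are counted from the minimum at the reactant end of the path; unless something else is named they are given in electronic energy, in the gas phase, at ωB97M-V/def2-TZVP//B3LYP-D3(BJ)/def2-SVP. On the order of the two, the blind forecast that the amino member would have the lower barrier holds: the barrier in electronic energy above the minimum at the reactant end of the path at ωB97M-V/def2-TZVP//B3LYP-D3(BJ)/def2-SVP in the gas phase for the hydroxy member, 74.9 kcal/mol, is higher than that for the amino member, 65.9 kcal/mol. The size of the difference comes next: the barrier in electronic energy above the minimum at the reactant end of the path at ωB97M-V/def2-TZVP//B3LYP-D3(BJ)/def2-SVP in the gas phase of the hydroxy member lies 9.0 kcal/mol above that of the amino member. The blind forecast of 3.0 kcal/mol for the gap by which the amino member would lie below the other, both barriers taken in electronic energy above the minimum at the reactant end of the path at ωB97M-V/def2-TZVP//B3LYP-D3(BJ)/def2-SVP in the gas phase, came out 6.0 kcal/mol too small.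

Now look at each transition state. One note on terms: bond orders are Wiberg bond orders in the IAO basis, at B3LYP-D3(BJ)/def2-SVP. The varied group stands on N1. The bond to ask about is C7-N1, set against C6-C7. In the calculation, at the transition state of the amino member, C7-N1 is further along than C6-C7. Likewise, at the transition state of the hydroxy member, C7-N1 is further along than C6-C7. Setting the members side by side, the two members are about the same in the mean share of their change in bond order that the two forming and breaking bonds have made, the share of its change in bond order that C7-N1 has made, the share of its change in bond order that C6-C7 has made and the synchronicity, all at the transition state. As for the place of the saddle point on the path, the transition state is late in both members.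

Where does the step end? The products are `[H]/N=[C:7](/C)[N:1](N)[C:4](N)=[C:6]=N` and `[H]/N=[C:7](/C)[N:1](O)[C:4](N)=[C:6]=N`, each with C6 as the middle carbon of a cumulated unit. Between the end points, the reaction energy in electronic energy between the minima at the two ends of the path at ωB97M-V/def2-TZVP//B3LYP-D3(BJ)/def2-SVP in the gas phase for the amino member, 25.8 kcal/mol, is lower than that for the hydroxy member, 29.4 kcal/mol.

The geometries' own level can be consulted as well. There the amino member has a barrier of 63.4 kcal/mol in electronic energy above the minimum at the reactant end of the path at B3LYP-D3(BJ)/def2-SVP in the gas phase for the amino member. The hydroxy member shows a barrier of 71.3 kcal/mol in electronic energy above the minimum at the reactant end of the path at B3LYP-D3(BJ)/def2-SVP in the gas phase for the hydroxy member.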